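In `C/[N:8]=[N+:4](\C)[N-:9]C(=O)C(F)(F)F.C[Se][CH:3]=[CH2:2]>>C[Se][C@H:3]1[N:9](C(=O)C(F)(F)F)[N:4](C)[N:8](C)[CH2:2]1` two bonds have to be made: N8-C2 forms and N9-C3 forms. One link in each of two double bonds is given up: N8-N4 drops to a single bond and C2-C3 drops to a single bond.

The step drawn here, read from left to right, is a 1,3-dipolar cycloaddition of an azimine to an alkene.

What does the azimine bring? In `C/[N:8]=[N+:4](\C)[N-:9]C(=O)C(F)(F)F` a chain of three nitrogen atoms runs N8, N4, N9. N8 carries a methyl group and is joined by the double bond to N4. N4, the middle atom, carries a methyl group of its own and the formal positive charge. N9 carries the formal negative charge and is joined to the carbonyl carbon of a trifluoroacetyl group. The two ends of the chain, N8 and N9, are the atoms that take up the new bonds.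

What does the alkene bring? In `C[Se][CH:3]=[CH2:2]` the double bond joins two carbon atoms. C2 is a methylene end with two hydrogens. C3 bears one hydrogen and a selenium atom, and that selenium carries a methyl group. The labels give the pairing: N8 meets the methylene end, and N9 meets the carbon that bears selenium.

What is new in the product `C[Se][C@@H:3]1[CH2:2][N:8](C)[N:4](C)[N:9]1C(=O)C(F)(F)F`? N8-C2 and N9-C3 close a ring of five atoms, three nitrogen and two carbon. The formal charges on N4 and N9 are gone. N8 and N4 each bear a methyl group inside this ring, and N9 bears the trifluoroacetyl group. C2 is a ring methylene, and C3 is a stereocentre that bears one hydrogen and the methylselanyl group.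

The geometries come from B3LYP-D3(BJ)/def2-SVP; the barriers, electronic energies in the gas phase, count from the separated molecules. +6.5 kcal/mol: by so much this step's barrier moves from B3LYP-D3(BJ)/def2-SVP, 2.2 kcal/mol, to B3LYP-D3(BJ)/def2-TZVP, 8.7 kcal/mol. Over 154 steps of the class, computed alike, that change has a median of +6.4 kcal/mol; its middle eight tenths run from +4.5 kcal/mol to +7.8 kcal/mol: this step lies inside that span. For a next step of this class computed alike: add the class's median to the barrier at B3LYP-D3(BJ)/def2-SVP and allow for 1.9 kcal/mol: so near the sum came to the barrier at B3LYP-D3(BJ)/def2-TZVP in eight of ten or more of these steps. On this step itself 2.2 kcal/mol with the median added gives 8.6 kcal/mol, 0.1 kcal/mol from the 8.7 kcal/mol at B3LYP-D3(BJ)/def2-TZVP: within that allowance.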